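`C=[C:7]=[CH:4][C:6](O)(O)[CH:5]=O`

Two bonds carry this rearrangement: C7-C5 forms and C6-C5 breaks. In the reactant `C=[C:7]=[CH:4][C:6](O)(O)[CH:5]=O` the formyl carbon C5 is attached to C6, the carbon that bears both hydroxyl groups, and C6 is linked through C4 to C7, the central carbon of the allene unit. In the product `C=[C:7]([CH:5]=O)[CH:4]=[C:6](O)O` the formyl group stands on C7. Along the way C6-C4 rises to a double bond, while C7-C4 drops to a single bond. The migrating carbon thus passes from one end of the chain C6, C4, C7 to the other, and at the saddle point the reacting atoms C5, C6, C4 and C7 form a ring of four atoms.

The saddle point and the minima on both sides of it were optimised at B3LYP-D3(BJ)/def2-SVP, and every other level enters as a single point on those geometries. What remains open is how high the climb to this four-membered arrangement is, and how the number depends on the level that is named with it. A convention is needed for all energies below: the level is B3LYP-D3(BJ)/def2-SVP in the gas phase and the energies are given in electronic energy, unless something else is named; a barrier is counted from the minimum at the reactant end of the path.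

The shifts come before the barriers. With the same basis set, in electronic energy in the gas phase, the change from B3LYP-D3(BJ)/def2-SVP to B3LYP/def2-SVP//B3LYP-D3(BJ)/def2-SVP moves the barrier, counted from the minimum at the reactant end of the path, by 0.0 kcal/mol, which counts as about the same. For the remaining level, in electronic energy in the gas phase, the change from B3LYP-D3(BJ)/def2-SVP to M06-2X/def2-TZVP//B3LYP-D3(BJ)/def2-SVP moves the barrier, counted from the minimum at the reactant end of the path, by 0.6 kcal/mol, which counts as about the same.

The barriers themselves come in the same order of levels. For the formyl migration, on the geometries optimised at B3LYP-D3(BJ)/def2-SVP, the saddle point's and those of the minima on both sides, the barrier in electronic energy above the minimum at the reactant end of the path in the gas phase comes to 52.6 kcal/mol at B3LYP-D3(BJ)/def2-SVP, 52.6 kcal/mol at B3LYP/def2-SVP and 53.2 kcal/mol at M06-2X/def2-TZVP.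

The other end of the path is a separate question: where does the product minimum lie relative to the reactant minimum? The geometry's own level yields a reaction energy in electronic energy between the minima at the two ends of the path at B3LYP-D3(BJ)/def2-SVP in the gas phase that comes to -22.1 kcal/mol. The second level returns a reaction energy in electronic energy between the minima at the two ends of the path at B3LYP/def2-SVP//B3LYP-D3(BJ)/def2-SVP in the gas phase that comes to -21.8 kcal/mol. The third level has a reaction energy in electronic energy between the minima at the two ends of the path at M06-2X/def2-TZVP//B3LYP-D3(BJ)/def2-SVP in the gas phase that comes to -18.8 kcal/mol.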